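The forecaster thought at once of a hydrogen shift across the diene of a six-membered ring. Reading the drawing for my own notes: the reactant `CCC[C:9]1=[CH:7][CH:2]=[CH:5]C[CH2:3]1` has H3 on the saturated ring carbon C3, and C3 is bonded to C9, the ring carbon that carries the propyl group. The product is `CCC[C:9]1=[CH:3]C[CH2:5][CH:2]=[CH:7]1`. H3-C3 breaks and H3-C5 forms. In the drawn structures C3-C9 rises to a double bond and C9-C7 drops to a single bond. Likewise C7-C2 rises to a double bond and C2-C5 drops to a single bond. The propyl group stays on C9 on both sides.

The forecaster reasoned that the propyl group sits on an alkene carbon of the same substitution on both sides. It reasoned that the two sides should therefore lie close in energy. From that the forecaster concluded that the transition state should be central. The forecaster pictured the hydrogen shared almost evenly between its two carbons, with both of its bonds expected to be stretched. It thought that the breaking bond would be the slightly shorter of the two, since the carbon being left was thought to grip its hydrogen more tightly. On the barrier the forecaster argued that the ring already brings the reacting atoms close, but that the cost should stay high because the hydrogen would have to bridge two carbons while the double bonds rearrange.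

Now the calculation, geometry to begin with. The hydrogen starts with H3-C3 at 1.11 Å at the reactant end of the path. At the saddle point the optimised structure has H3-C3 at 1.53 Å at the transition state. For this breaking bond, the forecast of 1.41 Å for H3-C3 is 0.12 Å shorter than the calculated value and counts as a hit. The new bond comes out as H3-C5 at 1.51 Å. The forecast of 1.43 Å for H3-C5 is 0.08 Å shorter than the calculated value and counts as a hit. The saddle point carries a single imaginary frequency of 1521i cm-1.

How far have the bonds come? A note on definitions: the bond orders are of Wiberg's kind, in the IAO basis and the charges are IAO charges, at B3LYP-D3(BJ)/def2-SVP. The computed values are H3-C3 with a bond order of 0.43 at the transition state and H3-C5 with a bond order of 0.44. In terms of progress, on average the two forming and breaking bonds stand at 50% of their change in bond order. The ring bonds show C3-C9 with a bond order of 1.37, C9-C7 with a bond order of 1.41 and C7-C2 with a bond order of 1.46. The whole set of changes has a synchronicity of 0.94 at the transition state. On where the saddle point lies, the blind forecast that the transition state would be central holds: this is a central transition state.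

Last the energies. Convention to remember: what follows is free energy (low modes after Grimme, 1 M) at ωB97M-V/def2-TZVP on geometries from B3LYP-D3(BJ)/def2-SVP in the gas phase wherever nothing else is named, with each barrier counted from the reactant at its lowest located minimum. The two sides are separated by a 0.3 kcal/mol reaction energy in free energy (low modes after Grimme, 1 M) between the separate, relaxed molecules of the two sides at ωB97M-V/def2-TZVP//B3LYP-D3(BJ)/def2-SVP in the gas phase. The medium is quickly dealt with: going from the gas phase to a conductor-like polarizable continuum model of acetonitrile at B3LYP-D3(BJ)/def2-SVP, in electronic energy, moves the barrier, counted from the reactant at its lowest located minimum, by 0.1 kcal/mol, which counts as about the same. The climb itself comes out as a 42.0 kcal/mol barrier in free energy (low modes after Grimme, 1 M) above the reactant at its lowest located minimum at ωB97M-V/def2-TZVP//B3LYP-D3(BJ)/def2-SVP in the gas phase. Against that number, the blind forecast of 37.5 kcal/mol for the barrier in free energy (low modes after Grimme, 1 M) above the reactant at its lowest located minimum at ωB97M-V/def2-TZVP//B3LYP-D3(BJ)/def2-SVP in the gas phase lies 4.5 kcal/mol under the calculated value.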